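Student: Here is `[BH3-:9][NH3+:6].C[C:8](CC1CCC1)=[O:4]>>[BH2:9][NH2:6].C[C@@H:8](CC1CCC1)[OH:4]`; how high is the barrier, and what does the transition state look like?

Tutor: The forecaster reasoned that the methyl group and the cyclobutylmethyl group on C8 would make that carbon less electrophilic and would raise the barrier somewhat. Let us read the structures before going on with that reasoning. As drawn, from left to right, this step is a transfer of two hydrogens from an amine borane to a carbonyl group. Partner A is `[BH3-:9][NH3+:6]`, which bears H9, N6, H6 and B9, and partner B is `C[C:8](=[O:4])CC1CCC1`, which bears O4 and C8. In partner A, boron and nitrogen are joined to each other, boron carries the formal negative charge and nitrogen the formal positive one. H9 is one of the hydrogens on boron, and H6 is one of the hydrogens on nitrogen. In partner B, C8 is double bonded to O4 and carries the methyl group and the cyclobutylmethyl group. Two bonds form, H9-C8 and H6-O4. Two bonds break, B9-H9 and H6-N6. C8-O4 drops to a single bond. On the right of the arrow stand the alcohol, with the former H9 on C8 and the former H6 on O4, and the boron-nitrogen compound with two hydrogens on each of those atoms.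

Now back to the reasoning from the structures. The forecaster reasoned that the passage of H9 to C8 would be the harder event. It reasoned that H6 would trail behind H9. H9-C8 should be short of a full bond but clearly engaged at the saddle point. H6-N6 should be stretched only moderately there. The forecaster concluded that the transition state would be central because the carbon-oxygen double bond would have to rehybridize and B9-H9 would have to be substantially broken before the saddle point. The barrier should also carry the penalty of bringing two molecules together, on top of the effect of the groups on C8.

Let us put numbers beside that, beginning with the energies. One convention comes ahead of them: unless something else is named, an energy here is a free energy (harmonic, 1 atm) at ωB97X-D/def2-TZVP on geometries from B3LYP-D3(BJ)/def2-SVP in the gas phase, and a barrier is counted from the separated molecules. The balance of the whole step is a reaction energy in free energy (harmonic, 1 atm) between the separate, relaxed molecules of the two sides at ωB97X-D/def2-TZVP//B3LYP-D3(BJ)/def2-SVP in the gas phase that comes to -15.9 kcal/mol. You asked about the climb, and the calculation gives a barrier in free energy (harmonic, 1 atm) above the separated molecules at ωB97X-D/def2-TZVP//B3LYP-D3(BJ)/def2-SVP in the gas phase that comes to 17.4 kcal/mol. The blind forecast of 30.0 kcal/mol for the barrier in free energy (harmonic, 1 atm) above the separated molecules at ωB97X-D/def2-TZVP//B3LYP-D3(BJ)/def2-SVP in the gas phase came out 12.6 kcal/mol too high.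

Next comes the cost of reshaping the two molecules. The electronic distortion energy of partner B at B3LYP-D3(BJ)/def2-SVP in the gas phase, 16.8 kcal/mol, is smaller than that of partner A, 23.4 kcal/mol. Against these costs stands an electronic interaction energy of -39.4 kcal/mol between the two distorted partners at the transition state at B3LYP-D3(BJ)/def2-SVP in the gas phase.

Now the geometry, one bond at a time, beginning with the hydrogen that travels to carbon. The optimised structure has H9-C8 measuring 1.41 Å at the transition state. The forecast of 1.45 Å for H9-C8 came out 0.04 Å too long, which counts as a hit. The hydrogen on nitrogen comes next. In the calculation this bond shows H6-N6 measuring 1.03 Å at the reactant end of the path and then H6-N6 measuring 1.18 Å at the transition state. The forecast of 1.15 Å for H6-N6 came out 0.03 Å too short, which counts as a hit. The two remaining bonds complete the set. The bond on boron has B9-H9 measuring 1.23 Å at the reactant end of the path, then B9-H9 measuring 1.36 Å at the transition state. On oxygen the computed path has H6-O4 measuring 1.30 Å, then H6-O4 measuring 0.97 Å at the product end of the path.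

How far has each bond come? The charges are IAO charges and the bond orders are of Wiberg's kind, in the IAO basis, at B3LYP-D3(BJ)/def2-SVP. For the two breaking bonds, the bond order of H6-N6 at the transition state, 0.55, and that of B9-H9, 0.53, are about the same. For the two forming bonds, the bond order of H9-C8 at the transition state, 0.40, is larger than that of H6-O4, 0.34. The other pair shows C8-O4 with a bond order of 1.33 at the transition state and B9-N6 with a bond order of 0.93.

Charge crosses between the molecules as well. Partner A has given up 0.22 e of charge at the transition state, and partner B has taken up 0.22 e of charge at the transition state.

Now the timing. The path runs in one stage, and along the path H9-C8 and H6-O4 change together. B9-H9 and H9-C8 are about equally far along at the transition state. The four forming and breaking bonds have made 39% of their change in bond order on average at the transition state. The blind forecast that the transition state would be central does not hold: the transition state is early.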